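Start with what sits on the reacting atoms of `C[c:1]1o[cH:8][c:9](N)[cH:2]1`. C1 carries a methyl group and is bonded to the ring oxygen and to C2. C8 carries a hydrogen and is bonded to the same oxygen and to C9. C9 bears the amino group, and C2 has a hydrogen. The ring as drawn has five members, four carbons and one oxygen.

The product is `C[C@:1]12O[C@H:8]1[C:9](N)=[CH:2]2`. Its one new bond is C1-C8, which forms across the ring. C1 and C8 are both joined to the oxygen, so a three-membered ring closes. The carbons C1, C8, C9 and C2 make up a four-membered ring fused to it. In the drawing C9-C2 rises to a double bond. C1-C2 drops to a single bond, and C9-C8 drops to a single bond as well. No bond breaks.

What would one say with only the drawings in hand? The forecaster reasoned that the conjugated ring is given up and that two small rings are made at once. It reasoned that the product should therefore stand well above the reactant in energy. From such a costly closure the forecaster expected a transition state that looks like the product. The forecaster thought that the methyl group and the amino group would each take something off the barrier, but that neither could pay for what is given up. It pictured a single motion and expected no intermediate and no second event behind the top.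

Now the calculation, with two conventions up front. For the energies, the level is B3LYP-D3(BJ)/def2-SVP in the gas phase and the energies are given in electronic energy, unless something else is named; a barrier is counted from the minimum at the reactant end of the path. For the bonding, the charges are IAO charges and the bond orders are of Wiberg's kind, in the IAO basis.

The thing to watch in the molecule is the gap between C1 and C8. Near the start of the bond-changing stretch, at 5% of the stretch of the path in which the bonds change the electronic energy at B3LYP-D3(BJ)/def2-SVP in the gas phase is 90.1 kcal/mol above the minimum at the reactant end of the path, with C1-C8 at 2.07 Å (bond order 0.22).

Where is the top of the path? The climb comes out as a barrier of 92.5 kcal/mol in electronic energy above the minimum at the reactant end of the path at B3LYP-D3(BJ)/def2-SVP in the gas phase. Single points on the same geometries give a barrier of 90.2 kcal/mol in electronic energy above the minimum at the reactant end of the path at ωB97M-V/def2-TZVP//B3LYP-D3(BJ)/def2-SVP in the gas phase. As to the height, the blind forecast of 70.0 kcal/mol for the barrier in electronic energy above the minimum at the reactant end of the path at B3LYP-D3(BJ)/def2-SVP in the gas phase lies 22.5 kcal/mol under the calculated value.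

How far have the bonds come at that top? The blind forecast that the transition state would be late does not hold: judged by how far the bond changes have come, the transition state is central.

Past the top, look again at the same two carbons and at the energy that goes with them: at 53% of the stretch of the path in which the bonds change the electronic energy at B3LYP-D3(BJ)/def2-SVP in the gas phase is 88.4 kcal/mol above the minimum at the reactant end of the path, with C1-C8 at 1.80 Å (bond order 0.71).

One question is left, namely whether anything interrupts the run toward the bicycle. The blind forecast that the path would run in one stage holds: the path runs in one stage.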